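`CCO[C:7]1=[C:1](C#N)[C:5](=[O:8])[C:9](=[O:4])[O:10]1`

Notes to self: one saddle point, several barriers. The ring has five atoms: C7, C1, C5, C9 and O10. C7 carries the ethoxy group and is double-bonded to C1, and C1 carries the cyano group. C5 and C9 are adjacent carbonyl carbons, bearing O8 and O4. O10 closes the ring between C9 and C7. The step as drawn: `CCO[C:7]1=[C:1](C#N)[C:5](=[O:8])[C:9](=[O:4])[O:10]1>>CCO[C:7]([C:1](C#N)=[C:5]=[O:8])=[O:10].[C-:9]#[O+:4]`. As drawn, from left to right, this step is a loss of carbon monoxide from a furan-2,3-dione to an alpha-oxoketene. Two bonds break, O10-C9 and C9-C5, and C9 leaves with O4 as carbon monoxide.

From the structures, the forecaster reasoned that C9 already has a double bond to O4 and should relax directly into the triple bond of carbon monoxide. The forecaster pictured one push of electrons around the ring, from O10 through C7 toward C5. The forecaster judged the step accessible on heating but not facile. For the two ends of the step, the forecaster reasoned that two broken bonds would be paid back by the carbon monoxide triple bond, the ketene and the ester. The forecaster concluded that the products should lie slightly uphill in electronic energy.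

One convention for these notes: unless the sentence names something else, read every energy as electronic energy at ωB97M-V/def2-TZVP on geometries from B3LYP-D3(BJ)/def2-SVP in the gas phase and every barrier as measured from the reactant at its lowest located minimum. Start with the bare electronic energy: the saddle point carries a barrier of 18.5 kcal/mol above the reactant at its lowest located minimum, in electronic energy at ωB97M-V/def2-TZVP//B3LYP-D3(BJ)/def2-SVP in the gas phase. The blind forecast of 31.0 kcal/mol for the barrier in electronic energy above the reactant at its lowest located minimum at ωB97M-V/def2-TZVP//B3LYP-D3(BJ)/def2-SVP in the gas phase came out 12.5 kcal/mol too high.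

Now up the ladder of energy kinds. Next comes a barrier of 16.1 kcal/mol above the reactant at its lowest located minimum, in electronic energy with zero-point energy at ωB97M-V/def2-TZVP//B3LYP-D3(BJ)/def2-SVP in the gas phase. The following rung is a barrier of 16.7 kcal/mol above the reactant at its lowest located minimum, in enthalpy at ωB97M-V/def2-TZVP//B3LYP-D3(BJ)/def2-SVP in the gas phase. Then I note a barrier of 15.0 kcal/mol above the reactant at its lowest located minimum, in free energy (harmonic, 1 atm) at ωB97M-V/def2-TZVP//B3LYP-D3(BJ)/def2-SVP in the gas phase. The low-mode treatment gives a barrier of 15.4 kcal/mol above the reactant at its lowest located minimum, in free energy (low modes after Grimme, 1 atm) at ωB97M-V/def2-TZVP//B3LYP-D3(BJ)/def2-SVP in the gas phase.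

A standard state names the reference pressure or concentration at which a free energy is quoted, and for dissolved species that reference is a fixed concentration. On that footing the calculation has a barrier of 15.0 kcal/mol above the reactant at its lowest located minimum, in free energy (harmonic, 1 M) at ωB97M-V/def2-TZVP//B3LYP-D3(BJ)/def2-SVP in the gas phase. Its low-mode partner is a barrier of 15.4 kcal/mol above the reactant at its lowest located minimum, in free energy (low modes after Grimme, 1 M) at ωB97M-V/def2-TZVP//B3LYP-D3(BJ)/def2-SVP in the gas phase.

Now the zero of the count. The minimum at the reactant end of the path is a starting point of its own, and from it the saddle point stands at a barrier of 17.9 kcal/mol above the minimum at the reactant end of the path, in electronic energy at ωB97M-V/def2-TZVP//B3LYP-D3(BJ)/def2-SVP in the gas phase.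

Last, where the step leads. The path ends in a reaction energy that comes to 3.4 kcal/mol between the minima at the two ends of the path, in electronic energy at ωB97M-V/def2-TZVP//B3LYP-D3(BJ)/def2-SVP in the gas phase. I also note a reaction energy that comes to 10.6 kcal/mol between the minima at the two ends of the path, in electronic energy at B3LYP-D3(BJ)/def2-SVP in the gas phase. The separated molecules have a reaction energy that comes to 6.5 kcal/mol between the separate, relaxed molecules of the two sides, in electronic energy at ωB97M-V/def2-TZVP//B3LYP-D3(BJ)/def2-SVP in the gas phase. The blind forecast of 7.0 kcal/mol for the reaction energy in electronic energy between the separate, relaxed molecules of the two sides at ωB97M-V/def2-TZVP//B3LYP-D3(BJ)/def2-SVP in the gas phase came out 0.5 kcal/mol too high, which counts as a hit.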